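How high is the barrier of the step `C=[CH:2]C.[H]/N=C(\N)[C:3](C)=[O:7]>>[H]/N=C(\N)[C:3](C)([OH:7])[C:2](=C)C`, and what margin do I keep on a further step of its kind?

Begin with the ring of atoms in which the bonds change: at the saddle point C2, H2, O7 and C3 make up a ring of four atoms. The steps of one class all share one pattern of changing bonds between the same elements; in this step a carbon-carbon bond forms, a hydrogen-oxygen bond forms, a carbon-hydrogen bond breaks and a carbon-oxygen double bond becomes a single bond; the members are steps that start from two molecules, taken from a public data set and computed anew. The sorting looks at the changing bonds and at which of them share an atom, at nothing beyond in the molecules; the members hold up to 10 non-hydrogen atoms.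

The molecule on the left is propene. Its middle carbon, C2, carries H2 and a methyl group, and it is doubly bonded to the methylene end. The partner is a ketone with an amidine group. Its carbonyl carbon, C3, is doubly bonded to O7 and carries a methyl group and the amidine carbon. That amidine carbon holds an imine nitrogen with its hydrogen and an amino group. Now take the four bonds of the step by their atoms. C2-H2 breaks and O7-H2 forms, which moves the hydrogen from carbon to oxygen. C3-C2 forms as the new carbon-carbon bond, and C3-O7 drops to a single bond. What is new in the product is a hydroxyl group on C3, made of O7 and H2, and the link between C3 and C2, which stands at the place on C2 that H2 held.

One level throughout, B3LYP-D3(BJ)/def2-SVP, geometries and harmonic frequencies included; 298.15 K, ideal gases at 1 atm each; in this class two molecules meet at the saddle point; each barrier is taken from the separated molecules. The Gibbs free energy of activation is the electronic barrier plus the changes in zero-point energy and thermal enthalpy, plus the entropy term, which is minus the temperature times the change in entropy. The electronic barrier of this step, 69.0 kcal/mol, becomes 80.7 kcal/mol in free energy: the correction amounts to +11.7 kcal/mol. Two molecules become one unit at the saddle point, so free motion turns into vibration: the entropy term alone comes to +14.2 kcal/mol. Among 86 steps of this class the correction runs from +7.4 kcal/mol to +10.7 kcal/mol in four cases of five, with +9.3 kcal/mol as its median; the step told here lies over that range. A margin of 1.9 kcal/mol around the electronic barrier plus 9.3 kcal/mol took in at least four in five of these steps: keep it for a further step. Checked on this step itself: 78.3 kcal/mol from the rule, 80.7 kcal/mol from the calculation, a distance of 2.4 kcal/mol, outside the margin.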